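`CC(=O)N/[CH:9]=[CH:7]/[CH:8]=[CH:4]/COC[CH:6]=[CH2:2]`

Two bonds have to be made here, C4-C6 and C9-C2, and the board shows where they go: `CC(=O)N/[CH:9]=[CH:7]/[CH:8]=[CH:4]/COC[CH:6]=[CH2:2]>>CC(=O)N[C@@H:9]1[CH2:2][C@@H:6]2COC[C@@H:4]2[CH:8]=[CH:7]1`. Let us walk along the reactant. C9 carries the nitrogen of the acetamide group, and the chain runs from C9 through C7 and C8 to C4, with double bonds at C7-C9 and C4-C8. C4 is joined through a methylene, an ether oxygen and another methylene to C6, the inner carbon of the terminal alkene C6-C2. In the drawn product, C4-C8, C7-C9 and C6-C2 each drop to a single bond, and C8-C7 rises to a double bond. The product has a six-membered ring and a five-membered ring with the oxygen in it, and the two rings share C4-C6. As drawn, from left to right, this step is an intramolecular Diels-Alder reaction.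

The calculation locates a saddle point between two minima, and all three structures were optimised at B3LYP-D3(BJ)/def2-SVP. Its shape is cis: at the saddle point the two rings meet at a reacting carbon-carbon bond, and the two atoms on its carbons that lie in neither ring are on the same side of that bond. Every other level we take up is a single point on those structures. How high is the barrier at the level of the geometry? What does each single point give for it? And what reaction energy stands beside each barrier?

For our bookkeeping, energies are given in electronic energy at B3LYP-D3(BJ)/def2-SVP in the gas phase and a barrier is counted from the minimum at the reactant end of the path, unless something else is named. We begin at the level of the geometry, where the calculation gives a barrier of 17.4 kcal/mol in electronic energy above the minimum at the reactant end of the path at B3LYP-D3(BJ)/def2-SVP in the gas phase. Then come the single points, one functional after another, and the first of them has a barrier of 19.0 kcal/mol in electronic energy above the minimum at the reactant end of the path at B3LYP-D3(BJ)/def2-TZVP//B3LYP-D3(BJ)/def2-SVP in the gas phase. The next entry on the board is a barrier of 20.8 kcal/mol in electronic energy above the minimum at the reactant end of the path at M06-2X/def2-TZVP//B3LYP-D3(BJ)/def2-SVP in the gas phase. After it we write down a barrier of 15.5 kcal/mol in electronic energy above the minimum at the reactant end of the path at PBE0-D3(BJ)/def2-TZVP//B3LYP-D3(BJ)/def2-SVP in the gas phase. The last functional comes with two basis sets, and the first of these has a barrier of 21.9 kcal/mol in electronic energy above the minimum at the reactant end of the path at ωB97X-D/6-311+G(d,p)//B3LYP-D3(BJ)/def2-SVP in the gas phase. The second has a barrier of 22.6 kcal/mol in electronic energy above the minimum at the reactant end of the path at ωB97X-D/def2-TZVP//B3LYP-D3(BJ)/def2-SVP in the gas phase.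

Now the product end of the path. The level of the geometry gives a reaction energy of -33.9 kcal/mol in electronic energy between the minima at the two ends of the path at B3LYP-D3(BJ)/def2-SVP in the gas phase. Taking the single points in the same order, we have a reaction energy of -29.8 kcal/mol in electronic energy between the minima at the two ends of the path at B3LYP-D3(BJ)/def2-TZVP//B3LYP-D3(BJ)/def2-SVP in the gas phase, and then a reaction energy of -35.7 kcal/mol in electronic energy between the minima at the two ends of the path at M06-2X/def2-TZVP//B3LYP-D3(BJ)/def2-SVP in the gas phase. Next on the board stands a reaction energy of -41.4 kcal/mol in electronic energy between the minima at the two ends of the path at PBE0-D3(BJ)/def2-TZVP//B3LYP-D3(BJ)/def2-SVP in the gas phase. The final pair is a reaction energy of -40.0 kcal/mol in electronic energy between the minima at the two ends of the path at ωB97X-D/6-311+G(d,p)//B3LYP-D3(BJ)/def2-SVP in the gas phase and a reaction energy of -38.7 kcal/mol in electronic energy between the minima at the two ends of the path at ωB97X-D/def2-TZVP//B3LYP-D3(BJ)/def2-SVP in the gas phase.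

Let us return to the barrier and set each single point against the level of the geometry, in the same order. We start with the basis set: going from B3LYP-D3(BJ)/def2-SVP to B3LYP-D3(BJ)/def2-TZVP//B3LYP-D3(BJ)/def2-SVP, in electronic energy in the gas phase, raises the barrier, counted from the minimum at the reactant end of the path, by 1.6 kcal/mol. For the next entry, going from B3LYP-D3(BJ)/def2-SVP to M06-2X/def2-TZVP//B3LYP-D3(BJ)/def2-SVP, in electronic energy in the gas phase, raises the barrier, counted from the minimum at the reactant end of the path, by 3.4 kcal/mol. On the line below it, going from B3LYP-D3(BJ)/def2-SVP to PBE0-D3(BJ)/def2-TZVP//B3LYP-D3(BJ)/def2-SVP, in electronic energy in the gas phase, lowers the barrier, counted from the minimum at the reactant end of the path, by 1.9 kcal/mol. That leaves the final pair, and for its first member, going from B3LYP-D3(BJ)/def2-SVP to ωB97X-D/6-311+G(d,p)//B3LYP-D3(BJ)/def2-SVP, in electronic energy in the gas phase, raises the barrier, counted from the minimum at the reactant end of the path, by 4.5 kcal/mol. For its second member, going from B3LYP-D3(BJ)/def2-SVP to ωB97X-D/def2-TZVP//B3LYP-D3(BJ)/def2-SVP, in electronic energy in the gas phase, raises the barrier, counted from the minimum at the reactant end of the path, by 5.2 kcal/mol.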